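`c1cncc(C/[C:2](=[O+:8]/[O-:4])[CH2:1]c2cccnc2)c1`

Read off the drawing for later me: C2 carries a terminal oxygen chain and two methylene arms, each ending in a pyridine ring: `c1cncc(C/[C:2](=[O+:8]/[O-:4])[CH2:1]c2cccnc2)c1>>c1cncc(C/[C:2]([O:8][OH:4])=[CH:1]\c2cccnc2)c1`.

As drawn, from left to right, this step is a 1,4-shift of a hydrogen from the syn alkyl group of a carbonyl oxide to its end oxygen.

The reactant is a carbonyl oxide. C2 is double-bonded to O8, O8 carries the formal positive charge, and O4, bonded to O8 alone, carries the formal negative charge. The molecule is neutral overall. The two further substituents on C2 are the same group drawn twice: a methylene carbon joined to a pyridine ring at the ring carbon meta to the ring nitrogen. The labels pick out one of these methylene carbons as C1. It bears H1, a second hydrogen and its pyridine ring, and it is directly bonded to C2. The chain of atoms between H1 and O4 as drawn runs through C1, C2 and O8.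

Now the bonds. H1-O4 forms and H1-C1 breaks, which takes H1 from carbon to the terminal oxygen. C1-C2 rises to a double bond. C2-O8 drops to a single bond.

The product is a hydroperoxide with no formal charges, and its new feature is the double bond between C1 and C2. O4 now bears the former H1, and C1 now bears one hydrogen and its pyridine ring.

In this class one molecule passes through the saddle point; level, geometries and harmonic frequencies: B3LYP-D3(BJ)/def2-SVP; an ideal gas, 298.15 K, 1 atm; barriers count from the reactant at its lowest located minimum.

From electronic to Gibbs free energy a barrier adds three changes: zero-point energy, thermal enthalpy, and entropy times minus the temperature.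

-3.1 kcal/mol: that is the correction of this step, whose barrier is 14.3 kcal/mol in electronic energy and 11.2 kcal/mol in free energy.

Over 52 counted steps of the class: a median correction of -2.5 kcal/mol, -3.5 kcal/mol to -2.1 kcal/mol for four in five; this step's correction lies inside that range.

An estimate for a further step of the class: its electronic barrier with 2.5 kcal/mol taken off, give or take 1.0 kcal/mol; at least four counted steps in five bear that out.

What the median correction gives here, 11.8 kcal/mol, misses the computed 11.2 kcal/mol by 0.6 kcal/mol: inside the margin.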